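Problem. Consider the step `C[C:2](N)([NH2:7])[NH:5]/[CH:6]=N/N>>[H]/[N:5]=[C:2](\C)N.N/N=[CH:6]/[NH2:7]`, in which one molecule gives two. Barriers are counted from the reactant as the data set optimised it on its own; unless something else is named they are given in electronic energy, in the gas phase, at B3LYP-D3/TZVP. The energies are the RGD1 data set's own, at B3LYP-D3/TZVP; the set assigned the saddle point to this reaction with a trained classifier and reports no path followed from it at a DFT level; bond orders and charges are ours, at B3LYP-D3(BJ)/def2-SVP on the data set's geometries. How high is the barrier, and what are the lengths of the three forming and breaking bonds at the transition state?

Solution. What do the drawn structures fix? In the reactant, C2 carries a methyl group, two amino groups and the nitrogen N5, and one of those amino nitrogens is N7. N5 is bonded to C6, the carbon that is double-bonded to the nitrogen of the hydrazone end. In the products, N7 sits on C6, and N5 stays with C2 as an imine nitrogen. So N7-C6 forms, while N5-C6 breaks and C2-N7 breaks. C2-N5 rises to a double bond. No hydrogen changes its place: N7 keeps its two hydrogens and N5 keeps its one.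

What kind of transition state does this ask for? The atoms C2, N5, C6 and N7 are all involved, and with the new contact they close a ring of four atoms. The two nitrogens exchange partners across that ring.

What must be known next is the geometry of that ring. At the saddle point the calculation gives N7-C6 at 1.53 Å and N5-C6 at 1.73 Å and C2-N7 at 1.57 Å at the transition state. Which of the two bonds to C6 is the tighter one? On that, N7-C6 at the transition state, 1.53 Å, is shorter than N5-C6, 1.73 Å. And how do the two breaking bonds compare? Here N5-C6 at the transition state, 1.73 Å, is longer than C2-N7, 1.57 Å.

A length alone does not say how far a bond has changed, so a measure is needed: the charges are IAO charges and the bond orders are of Wiberg's kind, in the IAO basis, at B3LYP-D3(BJ)/def2-SVP on the data set's geometries. On how far each has come: N7-C6 has made 73% of its change in bond order at the transition state, N5-C6 has made 47% of its change in bond order, and C2-N7 has made 22% of its change in bond order. For the fourth side of the ring the calculation gives a C2-N5 bond order of 1.06. Where does the saddle point stand between the two sides? In the calculation, on average the three forming and breaking bonds stand at 47% of their change in bond order, and the transition state is central.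

How high is the climb through such a four-membered ring? The calculation gives a barrier of 64.7 kcal/mol in electronic energy at B3LYP-D3/TZVP in the gas phase (above the reactant as the data set optimised it on its own). What do the two products cost against the reactant? The calculation gives a reaction energy of 5.5 kcal/mol in electronic energy at B3LYP-D3/TZVP in the gas phase (between the molecules of the two sides, each as the data set optimised it on its own). And the way back? For it the calculation gives a reverse barrier of 59.2 kcal/mol in electronic energy at B3LYP-D3/TZVP in the gas phase (above the separate products, each as the data set optimised it on its own).

The answer: a barrier of 64.7 kcal/mol in electronic energy at B3LYP-D3/TZVP in the gas phase (above the reactant as the data set optimised it on its own); N7-C6 at 1.53 Å and N5-C6 at 1.73 Å and C2-N7 at 1.57 Å at the transition state.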